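`C=CC[N:1]=[N+:7]=[N-:6].N#CC[CH:4]=[CH2:5]>>C=CC[N:1]1[N:7]=[N:6][CH2:5][C@H:4]1CC#N`

`Fc1ccc([N:1]=[N+:7]=[N-:6])cc1.N#CC[CH:4]=[CH2:5]>>N#CC[C@H:4]1[N:1](c2ccc(F)cc2)[N:7]=[N:6][CH2:5]1`

The two reactions shown share their class: either one, taken from left to right as drawn, is a 1,3-dipolar cycloaddition of an azide to an alkene.

One group is swapped between the two reactions: an allyl group in the allyl member, a 4-fluorophenyl group in the 4-fluorophenyl member. On the left-hand side of each reaction stand two separate molecules. One is the organic azide, a chain of three nitrogens, N1, N7 and N6, with a formal plus charge on N7 and a formal minus charge on N6. The other is the same in both members: a nitrile with a double bond between C4 and C5, where C5 is the methylene end and C4 bears the cyanomethyl group. On the right-hand side of each reaction stands one molecule, built on a five-membered ring of N1, N7, N6, C5 and C4. Two new bonds close that ring: N1-C4 forms and N6-C5 forms. C4-C5 drops to a single bond, and N1-N7 drops to a single bond. The formal charges on N7 and N6 are gone from the drawing. On both sides the swapped group sits directly on N1, an atom whose bonds change. It is attached through its methylene carbon in the allyl member and through a ring carbon in the 4-fluorophenyl member, where the fluorine stands further off, on the opposite carbon of the benzene ring.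

Which member has the lower, that is the more negative, reaction energy is said only for differences above 1.0 kcal/mol; gas phase and electronic energy are common to the four reaction energies; for both members the reaction energy is taken between the separate, relaxed molecules of the two sides, right-hand side less left-hand side; at neither level is a structure relaxed again: reactants and products stand as optimised at B3LYP-D3(BJ)/def2-SVP.

The allyl member's reaction energy at B3LYP-D3(BJ)/def2-SVP amounts to -30.3 kcal/mol, the 4-fluorophenyl member's to -27.8 kcal/mol; the allyl member's reaction energy is the lower of the two, by 2.5 kcal/mol.

At ωB97M-V/def2-TZVP, -32.2 kcal/mol is computed as the reaction energy of the allyl member, -30.4 kcal/mol as that of the 4-fluorophenyl member; the two differ by 1.8 kcal/mol, with the allyl member the lower.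

On paper, the 4-fluorophenyl member's reaction forwards and the allyl member's backwards add up to an exchange, whose energy is the 4-fluorophenyl member's reaction energy less the allyl member's.

The step from B3LYP-D3(BJ)/def2-SVP to ωB97M-V/def2-TZVP changes the reaction energy of the allyl member by -1.9 kcal/mol and that of the 4-fluorophenyl member by -2.6 kcal/mol; with its sign, the difference is +2.5 kcal/mol before and +1.8 kcal/mol after the change, 0.7 kcal/mol apart.

The count for this class covers 837 pairs built from 758 reactions: a reaction energy shifts by 2.8 kcal/mol in the median, a difference by 0.4 kcal/mol (sizes only); eight in ten differences change by 1.0 kcal/mol at most; of 574 pairs with a lower member at B3LYP-D3(BJ)/def2-SVP, that member is still the lower at ωB97M-V/def2-TZVP in 482, the other one in 3, and the call is too close in 89; the pairs counted for the class include this pair.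

Given a further pair from this class, the difference at B3LYP-D3(BJ)/def2-SVP is kept as the estimate at ωB97M-V/def2-TZVP, with 1.0 kcal/mol either way covering eight cases out of ten; of the 574 ranked pairs the ranking survives in 482; one reaction energy alone shifts by 2.8 kcal/mol in the median, at least double the 0.4 kcal/mol of a difference; the accuracy of either level is not what these counts test.

Carried over unchanged, this pair's difference would be off by 0.7 kcal/mol, within the 1.0 kcal/mol allowed; at B3LYP-D3(BJ)/def2-SVP as at ωB97M-V/def2-TZVP, the lower reaction energy belongs to the allyl member.

How often such an estimate holds was counted on some computed cases of the class; for further cases it may hold less often.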